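`COC(=O)[C@:4]12[C@@](C)(OC)C[C@H:3]([CH:2]=[N:6]1)[N:8]=[N:1]2`

Take the drawing first, and nothing else. C4 carries the ester group and is bonded to N6, N1 and a quaternary carbon bearing a methyl and a methoxy group. C3 carries one hydrogen and is bonded to N8, C2 and a ring methylene. N1 and N8 are joined by a double bond and bridge C4 and C3. The step as drawn is `COC(=O)[C@:4]12[C@@](C)(OC)C[C@H:3]([CH:2]=[N:6]1)[N:8]=[N:1]2>>COC(=O)[C:4]1=[N:6][CH:2]=[CH:3]C[C@]1(C)OC.[N:8]#[N:1]`. As drawn, from left to right, this step is a retro-Diels-Alder loss of dinitrogen from the bicyclic adduct of an azine and an alkene. C4-N1 breaks and N8-C3 breaks. C4-N6 rises to a double bond, C2-N6 drops to a single bond, C3-C2 rises to a double bond and N1-N8 rises to a triple bond.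

The forecaster reasoned that the electrons would flow in a cycle, as in the reverse of a union of diene and dienophile. It expected a single stage through one transition state. The forecaster reasoned that a loosened C4 would be stabilized by the carbonyl group and by the nitrogen N6. It expected C3 to have only its developing allylic relation to C2 for support. The forecaster concluded that C4-N1 would stretch ahead of N8-C3. It reasoned that the strong downhill drive would pull the transition state toward the reactant side. It also reasoned that breaking two single bonds with the new pi system only partly formed would keep the transition state from being very early. The forecaster concluded that the transition state would be central. It expected the barrier to lie under that of a saturated bicyclic azo compound because a conjugated diene would be forming and the ester would assist the loosening.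

Now the calculation. The level is B3LYP-D3(BJ)/def2-SVP in the gas phase and the energies are given in electronic energy, unless something else is named; a barrier is counted from the minimum at the reactant end of the path. Bond orders are Wiberg bond orders in the IAO basis and charges are IAO charges.

Where on the path does the transition state stand? The transition state lies at 24% of the stretch of the path in which the bonds change. How long are C4-N1 and N8-C3 there? 24% into the stretch of the path in which the bonds change, the electronic energy at B3LYP-D3(BJ)/def2-SVP in the gas phase stands at 5.2 kcal/mol above the minimum at the reactant end of the path; C4-N1 is 1.82 Å long (bond order 0.57), N8-C3 is 1.79 Å long (0.60).

How high is the climb? The calculation gives a barrier in electronic energy above the minimum at the reactant end of the path at ωB97M-V/def2-TZVP//B3LYP-D3(BJ)/def2-SVP in the gas phase that comes to 8.7 kcal/mol. Beside it stands a barrier in electronic energy above the minimum at the reactant end of the path at B3LYP-D3(BJ)/def2-SVP in the gas phase that comes to 5.2 kcal/mol. The blind forecast of 27.0 kcal/mol for the barrier in electronic energy above the minimum at the reactant end of the path at B3LYP-D3(BJ)/def2-SVP in the gas phase lies 21.8 kcal/mol over the calculated value. On the position of that saddle point, the blind forecast that the transition state would be central does not hold: judged by how far the bond changes have come at the transition state, 36% on average (under 40% early, over 60% late), the transition state is early; the per cent of the stretch says where it lies on the way, which is another measure.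

Do C4-N1 and N8-C3 part one after the other? The blind forecast that C4-N1 would change before N8-C3 along the path does not hold: along the path C4-N1 and N8-C3 change together. And where does each bond reach its halfway mark? C4-N1 reaches half of its change at 33% of the stretch of the path in which the bonds change, and N8-C3 reaches half of its change at 34% of that stretch. How many stages does the path have? The blind forecast that the path would run in one stage holds: along the path the bonds change in one stage.

What remains of C4-N1 and N8-C3 near the close of the stretch? 98% into the stretch of the path in which the bonds change, the electronic energy at B3LYP-D3(BJ)/def2-SVP in the gas phase stands at 24.9 kcal/mol below the minimum at the reactant end of the path; C4-N1 is 2.44 Å long (bond order 0.05), N8-C3 is 2.57 Å long (0.04). At 98% of that stretch the path is not yet at its end: the energy there lies 12.8 kcal/mol above the minimum at the product end of the path. The step shows a reaction energy of -37.7 kcal/mol in electronic energy between the minima at the two ends of the path at B3LYP-D3(BJ)/def2-SVP in the gas phase.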